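Start with the groups around the reacting atoms in `COC(=O)[C:9](/[CH:4]=[CH:3]/c1cccc(C#N)c1)=[N+:6]=[N-:5]>>COC(=O)[C:9]1=[CH:4][C@H:3](c2cccc(C#N)c2)[N:5]=[N:6]1`. C9 is the diazo carbon and carries the methyl ester group. N6 sits on C9, and N5 is the terminal nitrogen of the diazo unit. C4 holds one hydrogen and links C9 to C3. C3 holds one hydrogen and the aryl ring with its cyano group.

C3-N5 is the one bond drawn as new. C4-C9 rises to a double bond, and C3-C4 and C9-N6 each drop to a single bond. The product ring as drawn has five members. As drawn, from left to right, this step is a 1,5-electrocyclisation of a vinyldiazo compound to a 3H-pyrazole.

What should this cost? The forecaster expected the main price to be twisting the conjugated chain and bending the diazo unit so that N5 can reach C3. It reasoned that the ester should stabilise the reactant as well. The forecaster judged the net effect of the aryl ring on C3 to be small. The forecaster pictured C3-N5 at the transition state as still long because of the bent diazo group and the distance across the chain.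

On to the saddle point itself, which has a single imaginary frequency of 340i cm-1. The optimised structure shows C3-N5 measuring 2.16 Å at the transition state, next to C3-N5 measuring 1.49 Å at the product end of the path. The blind forecast of 2.20 Å for C3-N5 at the transition state is 0.04 Å longer than the calculated value and counts as a hit.

How far has each bond come? Note for later: bond orders are Wiberg bond orders in the IAO basis and charges are IAO charges, at B3LYP-D3(BJ)/def2-SVP. The saddle point carries a C3-N5 bond order of 0.43 at the transition state, and C3-N5 has made 41% of its change in bond order. Along the chain and the diazo end, the same structure has a C4-C9 bond order of 1.47, a C3-C4 bond order of 1.32 and an N6-N5 bond order of 2.14. This is a central transition state, and along the path the bonds change in one stage.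

Now the height of the climb. Barriers are counted from the minimum at the reactant end of the path; unless something else is named they are given in electronic energy, in the gas phase, at ωB97M-V/def2-TZVP//B3LYP-D3(BJ)/def2-SVP. The calculation arrives at a barrier of 28.3 kcal/mol in electronic energy above the minimum at the reactant end of the path at ωB97M-V/def2-TZVP//B3LYP-D3(BJ)/def2-SVP in the gas phase. The blind forecast of 25.0 kcal/mol for the barrier in electronic energy above the minimum at the reactant end of the path at ωB97M-V/def2-TZVP//B3LYP-D3(BJ)/def2-SVP in the gas phase lies 3.3 kcal/mol under the calculated value.

Where does the step end? The closure comes out with a -1.7 kcal/mol reaction energy in electronic energy between the minima at the two ends of the path at ωB97M-V/def2-TZVP//B3LYP-D3(BJ)/def2-SVP in the gas phase.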